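I look at the drawing: `C[Se:5]CC#N.C[C:4]1(C(F)(F)F)[O:8][O:2]1>>C[Se@@:5](CC#N)=[O:8].C[C:4](C(F)(F)F)=[O:2]`. The forecaster thought at once of the selenium atom and its two lone pairs. It reasoned that so large and soft an atom would attack one oxygen of the ring.

The step drawn here, read from left to right, is an oxidation of a selenide to the selenoxide by a dioxirane. Partner A is `C[Se:5]CC#N`, which bears Se5, and partner B is `C[C:4]1(C(F)(F)F)[O:8][O:2]1`, which bears O2, C4 and O8.

I read the structures for myself before going on. Se5 carries a methyl group and a cyanomethyl group. Partner B holds a three-membered ring. C4, O2 and O8 make up that ring. C4 also carries a methyl group and a trifluoromethyl group. Se5-O8 forms. O8-O2 breaks. O8-C4 breaks. O2-C4 rises to a double bond. So O8 moves over to Se5, and O2 stays on C4 as the carbonyl oxygen of the ketone. Selenium keeps both of its carbon groups and ends with one oxygen on it.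

Now the forecaster's path through this. The forecaster pictured Se5 coming in along the axis of O8-O2. It expected a displacement on oxygen, with O8-O2 stretching as Se5 approached. The forecaster reasoned that O8 would let go of C4 only as O8-O2 loosened. It thought most of the carbon-oxygen cleavage would come past the saddle point. The forecaster argued that the trifluoromethyl group would make the ring oxygens highly electrophilic. It expected the ring to be eager to open. The methyl group on Se5 should donate. The cyanomethyl group should damp the attack somewhat, but selenium should remain a strong attacker. The forecaster judged the step very exothermic because a carbonyl group and a strong selenium-oxygen bond would appear. It concluded that the transition state would be early. It also guessed a figure for the barrier above the complex of the two partners. It expected O8-O2 to be stretched moderately beyond its ring value at so early a transition state. It expected O8-C4 to be lengthened only slightly from its ring value. It guessed a length for each of the two.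

Now I turn to the calculation. I want the saddle point before anything else. It is there, with a single imaginary frequency of 142i cm-1.

I take the oxygen-oxygen bond. The optimised structures have O8-O2 at 1.51 Å at the reactant end of the path and O8-O2 at 1.71 Å at the transition state. The forecast of 1.95 Å for O8-O2 was 0.24 Å too long.

I take the ring carbon-oxygen bond that must break. Here the calculation has O8-C4 at 1.38 Å at the reactant end of the path and O8-C4 at 1.38 Å at the transition state. The forecast of 1.43 Å for O8-C4 was 0.05 Å too long, which counts as a hit.

Then the new bond to selenium. I find Se5-O8 at 2.50 Å and Se5-O8 at 1.66 Å at the product end of the path.

Geometry done. Energy is the next question: how high is this pass? Unless something else is named, barriers are counted from the complex of the two partners and given in electronic energy, in the gas phase, at ωB97X-D/def2-SVP//B3LYP-D3(BJ)/def2-SVP. The barrier in electronic energy above the complex of the two partners in the gas phase, always with the saddle point and the minima on both sides as optimised at B3LYP-D3(BJ)/def2-SVP, comes to 1.3 kcal/mol at B3LYP-D3(BJ)/def2-SVP, 1.9 kcal/mol at B3LYP/6-31G(d), 4.1 kcal/mol at PBE0-D3(BJ)/def2-SVP, 8.9 kcal/mol at ωB97M-V/def2-TZVP and 8.4 kcal/mol at ωB97X-D/def2-SVP. The blind forecast of 7.0 kcal/mol for the barrier in electronic energy above the complex of the two partners at ωB97X-D/def2-SVP//B3LYP-D3(BJ)/def2-SVP in the gas phase was 1.4 kcal/mol too low, which counts as a hit.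

How much does the whole step release? I note a reaction energy that comes to -35.8 kcal/mol between the minima at the two ends of the path, in electronic energy at ωB97X-D/def2-SVP//B3LYP-D3(BJ)/def2-SVP in the gas phase.

What does it cost to bend each partner into its shape at the top? The electronic distortion energy of partner A at B3LYP-D3(BJ)/def2-SVP in the gas phase, 0.3 kcal/mol, is smaller than that of partner B, 9.6 kcal/mol. The two partners meet there with an electronic interaction energy of -16.8 kcal/mol between the two distorted partners at the transition state at B3LYP-D3(BJ)/def2-SVP in the gas phase.

Now I look at the electrons. By bond order is meant the Wiberg bond order in the IAO basis, by charge the IAO charge, at B3LYP-D3(BJ)/def2-SVP. Which pair of frontier orbitals lies closer? The gap from the HOMO of partner B to the LUMO of partner A at B3LYP-D3(BJ)/def2-SVP, 7.5 eV, is larger than the gap from the HOMO of partner A to the LUMO of partner B at B3LYP-D3(BJ)/def2-SVP, 5.0 eV. How much charge crosses at the top? Partner A has given up 0.27 e of charge at the transition state, and partner B has taken up 0.27 e of charge at the transition state. On selenium I compare 0.18 e on Se5 at the reactant end of the path with 0.38 e on Se5 at the transition state. On the oxygen that moves I compare -0.22 e on O8 at the reactant end of the path with -0.32 e on O8 at the transition state.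

One question remains: how far have the bonds come? The transition state has Se5-O8 with a bond order of 0.26, O8-O2 with a bond order of 0.69 and O8-C4 with a bond order of 0.93. Beside them stands O2-C4 with a bond order of 1.00.

I look at the motion across the barrier. Se5-O8 makes up 65% of the stretching of the three forming and breaking bonds in the imaginary mode. O8-O2 makes up 35% of the stretching of the three forming and breaking bonds in the imaginary mode. O8-C4 makes up 0% of the stretching of the three forming and breaking bonds in the imaginary mode.

Now the way each bond has covered. Se5-O8 has covered 20% of the way to its product bond order at the transition state. O8-O2 has covered 27% of the way to its product bond order. O8-C4 has covered 1% of the way to its product bond order. On average the three forming and breaking bonds stand at 16% of their change in bond order. The blind forecast that the transition state would be early holds: this is an early transition state.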